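In `CCC(=O)[C@H:9]1[CH:7]=[C:5](C(F)(F)F)[O:6]1>>CCC(=O)/[CH:9]=[CH:7]/[C:5](C(F)(F)F)=[O:6]`, one bond has to break, O6-C9, and none forms. The drawing also moves the double bonds. C5-C7 drops to a single bond. C7-C9 rises to a double bond. O6-C5 rises to a double bond.

The step drawn here, read from left to right, is a four-electron ring opening of a 2H-oxete.

I look at the reactant as drawn. It has a four-membered ring of one oxygen and three carbons. C9 carries a hydrogen and the ketone side chain, with its carbonyl group and ethyl end. C5 carries the trifluoromethyl group and is bonded to O6. C7 links C5 and C9 and carries one hydrogen. The product is an open chain with a carbon-carbon double bond between two carbonyl groups.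

I fix my measures now: by bond order is meant the Wiberg bond order in the IAO basis, by charge the IAO charge, at B3LYP-D3(BJ)/def2-SVP. Then I set out what is open. How far has O6-C9 opened at the saddle point? Where do the bonds between the other ring atoms stand there? Does O6 or C9 take up charge on the way? How high is the climb, and where does the step end?

I take the breaking bond. The computed path opens with O6-C9 at 1.47 Å at the reactant end of the path and reaches O6-C9 at 1.99 Å at the transition state. In terms of bonding, O6-C9 has covered 46% of the way to its product bond order.

Now I turn to the bonds that shift their order. The same structure holds an O6-C5 bond order of 1.35, a C7-C9 bond order of 1.24 and a C5-C7 bond order of 1.50.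

Where between reactant and product does this structure lie, and does the path pause anywhere? The saddle point is central, and the path runs in one stage.

Next I check the two ends of the breaking bond. The calculation places -0.37 e on O6 at the reactant end of the path and -0.42 e on O6 at the transition state. On the carbon end, I read 0.06 e on C9 at the reactant end of the path and 0.06 e on C9 at the transition state.

That leaves the energy. What follows is free energy (harmonic, 1 atm) at ωB97M-V/def2-TZVP on geometries from B3LYP-D3(BJ)/def2-SVP in the gas phase, with each barrier counted from the reactant at its lowest located minimum, wherever nothing else is named. The climb comes out as a barrier of 28.3 kcal/mol in free energy (harmonic, 1 atm) above the reactant at its lowest located minimum at ωB97M-V/def2-TZVP//B3LYP-D3(BJ)/def2-SVP in the gas phase. I commit to the end point too. The step closes with a reaction energy of -25.5 kcal/mol in free energy (harmonic, 1 atm) between the reactant and the product, each at its lowest located minimum at ωB97M-V/def2-TZVP//B3LYP-D3(BJ)/def2-SVP in the gas phase.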